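In `c1(Cl)n[c:9](c(-c2ccc(cc2)OC)n(c1=O)-c1ccccc1)[Cl:7].C[NH:1]C>>c1(n[c:9](c(n(c1=O)-c1ccccc1)-c1ccc(cc1)OC)[NH+:1](C)C)Cl.[Cl-:7]`, the carbon C9 stands in a six-membered ring between a ring nitrogen and the ring carbon that bears the methoxyphenyl group, and it carries Cl7. A second chlorine sits on the ring carbon next to the carbonyl group, and the other ring nitrogen bears a phenyl group. The attacking atom N1 of the dimethylamine carries two methyl groups and one hydrogen. C9-N1 forms and C9-Cl7 breaks. In the product N1 keeps its hydrogen and bears a positive formal charge, and Cl7 appears as a separate chloride ion with a negative formal charge. What happens here is an attack by a neutral amine at a heteroaryl carbon that carries chlorine. How high is the barrier of this step? What happens to that number when the kind of energy changes, and what happens when the zero of the count changes?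

For the energies below, barriers count from the separate molecules, as gas-phase electronic energy, if nothing else is said. Both energies and geometries rest on OrbMol v2 (a neural network potential). In the calculation the step has a barrier of 34.5 kcal/mol, in electronic energy, above the separate molecules. One starting conformer lies behind the barrier.

The next kind of energy on hand is the free energy, with low modes treated after Grimme. That treatment describes each vibration by a blend of an oscillator and a free rotor, the closer to the rotor the softer the vibration. The same saddle point now carries a barrier of 48.3 kcal/mol, in free energy (Grimme's treatment of low modes, 1 atm and 298 K), above the separated molecules. Put as a shift, free energy in place of electronic energy lifts the barrier from the isolated molecules by 13.8 kcal/mol.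

From where is the barrier counted? Two partners offer two zeros: the separate molecules, and the pair that they form. For the second, the calculation returns a barrier of 43.1 kcal/mol, in electronic energy, above the partners' complex. Set beside the earlier figure, from the complex of the two partners the electronic barrier is 8.6 kcal/mol higher than from the separated molecules. Its free-energy counterpart is a barrier of 44.4 kcal/mol, in free energy, above the complex of both partners.

Where does the step lead? This step has a reaction energy of -10.0 kcal/mol, in electronic energy, between the two end minima, where the products remain together as an ion pair (a count that starts at the reactant complex). The potential was built to copy ωB97M-V/def2-TZVPD. The energy of the saddle point was lowered by three tenths of a kcal/mol, a shift fitted to DFT on steps of this kind.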